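As drawn, both reactions join the same aldehyde to a four-carbon chain with two double bonds. The first, the hydrogen member, is `[CH2:9]=[CH:2][CH:3]=[CH2:4].c1coc(C[CH:8]=[O:1])c1>>c1coc(C[C@@H:8]2[CH2:9][CH:2]=[CH:3][CH2:4][O:1]2)c1`: C8 is the aldehyde carbon, it bears a methylene arm leading to a furan ring, and C9 and C4, the ends of the chain, bear hydrogen and no other group. The second, the acetoxy member, is `CC(=O)O/[CH:4]=[CH:3]/[CH:2]=[CH2:9].c1coc(C[CH:8]=[O:1])c1>>CC(=O)O[C@@H:4]1[CH:3]=[CH:2][CH2:9][C@H:8](Cc2ccco2)[O:1]1`. The one change is an acetoxy group on C4, attached through its oxygen in place of a hydrogen. The group therefore sits directly on an atom that gains a bond: C4-O1 forms, C9-C8 forms, and a six-membered ring closes in the product. C9, at the far end of the chain, bears no new group.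

The forecaster reasoned that an oxygen donor on C4 should raise the highest occupied orbital of the diene and gather its coefficient on C9. It reasoned that the aldehyde carbon C8 would carry the large empty-orbital coefficient, which would improve the match between the partners. The forecaster thought the ester carbonyl would claim part of the oxygen lone pair. The added group should also cost a little at the end that meets O1. The forecaster concluded that the acetoxy member should have the lower barrier, and it also guessed the size of the gap.

Unless the sentence names something else, read every energy as electronic energy at ωB97M-V/def2-TZVP on geometries from B3LYP-D3(BJ)/def2-SVP in the gas phase and every barrier as measured from the separated molecules. On the direction of the effect, the blind forecast that the acetoxy member would have the lower barrier holds: the barrier in electronic energy above the separated molecules at ωB97M-V/def2-TZVP//B3LYP-D3(BJ)/def2-SVP in the gas phase for the acetoxy member, 18.1 kcal/mol, is lower than that for the hydrogen member, 23.2 kcal/mol. The blind forecast of 3.0 kcal/mol for the gap by which the acetoxy member would lie below the other, both barriers taken in electronic energy above the separated molecules at ωB97M-V/def2-TZVP//B3LYP-D3(BJ)/def2-SVP in the gas phase, came out 2.1 kcal/mol too small. In the calculation, the barrier in electronic energy above the separated molecules at ωB97M-V/def2-TZVP//B3LYP-D3(BJ)/def2-SVP in the gas phase of the acetoxy member lies 5.1 kcal/mol below that of the hydrogen member.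

The transition states come next. By bond order is meant the Wiberg bond order in the IAO basis, at B3LYP-D3(BJ)/def2-SVP. The acetoxy group stands on C4, and the bond that closes on that carbon is C4-O1. For this bond, the share of its change in bond order that C4-O1 has made at the transition state of the hydrogen member, 36%, is larger than that at the transition state of the acetoxy member, 28%. At the transition state of the acetoxy member, C9-C8 is further along than C4-O1. The two members are about the same in the mean share of their change in bond order that the two forming bonds have made and the share of its change in bond order that C9-C8 has made, all at the transition state. How evenly the forming bonds change is a further question, and here the synchronicity at the transition state of the hydrogen member, 0.86, is larger than that at the transition state of the acetoxy member, 0.73.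

The step ends in the six-membered ring, where C4 of the acetoxy member is bonded to two oxygens. For the two products, the reaction energy in electronic energy between the separate, relaxed molecules of the two sides at ωB97M-V/def2-TZVP//B3LYP-D3(BJ)/def2-SVP in the gas phase for the acetoxy member, -35.3 kcal/mol, is lower than that for the hydrogen member, -29.4 kcal/mol. The two barriers can be read once more at a second level: the barrier in electronic energy above the separated molecules at B3LYP-D3(BJ)/def2-SVP in the gas phase for the hydrogen member, 18.3 kcal/mol, is higher than that for the acetoxy member, 13.7 kcal/mol.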